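In `C=CC[N:9]=[N+:4]=[N-:5].c1coc([C:2]#[CH:3])n1>>C=CC[n:9]1[n:4][n:5][c:2](-c2ncco2)[cH:3]1` the bonds to be made are N9-C3 and N5-C2. As drawn, from left to right, this step is a 1,3-dipolar cycloaddition of an azide to an alkyne.

No bond is broken outright in this step. Three bonds stay in place and change order: N9-N4 and N4-N5, drawn as double bonds in the azide, and C3-C2, drawn as a triple bond in the alkyne.

The azide is allyl azide, `C=CC[N:9]=[N+:4]=[N-:5]`: an allyl chain with its double bond at one end and, at the other, a methylene carbon that carries the chain of three nitrogens. N9 is the nitrogen on that methylene, N4 the middle nitrogen with the formal positive charge, and N5 the outer nitrogen with the formal negative charge. The alkyne is `[CH:3]#[C:2]c1ncco1`, an oxazole ring with an ethynyl group on the ring carbon that lies between its oxygen and its nitrogen. C2 is the alkyne carbon attached to that ring carbon. C3 is the open end of the alkyne and carries its one hydrogen.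

So N9, the nitrogen with the allyl chain, goes to the hydrogen-bearing carbon C3, and the outer nitrogen N5 goes to C2, the carbon with the oxazole on it. The product is `C=CC[n:9]1[cH:3][c:2](-c2ncco2)[n:5][n:4]1`, and what is new in it is a triazole ring of five atoms: N9, N4, N5, C2 and C3. In that ring N9 bears the allyl chain, C3 its hydrogen and C2 the oxazole. The allyl double bond and the oxazole ring stand as drawn on both sides of the arrow.

Barriers from the separated molecules, in electronic energy, in the gas phase, on geometries optimised at B3LYP-D3(BJ)/def2-SVP. The barrier of this step: 13.0 kcal/mol at B3LYP-D3(BJ)/def2-SVP; 17.1 kcal/mol at B3LYP-D3(BJ)/def2-TZVP; the move, +4.1 kcal/mol. Its class, 134 steps computed alike, has a median of +3.7 kcal/mol for that change, with eight of ten from +3.0 kcal/mol to +4.9 kcal/mol: this step lies inside that span. In eight of ten or more of these steps the class's median, added to the barrier at B3LYP-D3(BJ)/def2-SVP, gave the barrier at B3LYP-D3(BJ)/def2-TZVP to within 1.2 kcal/mol: on a next step of the class computed alike allow for that much. For this step too the sum came within the allowance: 16.7 kcal/mol, 0.4 kcal/mol from its barrier at B3LYP-D3(BJ)/def2-TZVP; taken as it is, the barrier at B3LYP-D3(BJ)/def2-SVP misses that at B3LYP-D3(BJ)/def2-TZVP by 4.1 kcal/mol; this step is one of the 134 steps counted.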